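`COC(=O)[N-:8]/[N+:4](C)=[N:7]/C.Br[C:6]#[CH:1]>>COC(=O)[N:8]1[N:4](C)[N:7](C)[CH:1]=[C:6]1Br`

`C/[N:7]=[N+:4](\C)[N-:8]C(=O)C(F)(F)F.Br[C:6]#[CH:1]>>C[N:7]1[N:4](C)[N:8](C(=O)C(F)(F)F)[C:6](Br)=[CH:1]1`

Read from left to right, both reactions drawn here are of one class: each is a 1,3-dipolar cycloaddition of an azimine to an alkyne.

The methoxycarbonyl member and the trifluoroacetyl member take up the same alkyne, bromoacetylene, whose triple bond C1-C6 carries bromine on C6 and hydrogen on C1. Both also have the same chain of three nitrogen atoms in the azimine, N7, N4 and N8. N7 bears a methyl group and is drawn with a double bond to N4; N4 bears a second methyl group and the formal positive charge; N8 bears the formal negative charge. In each reaction two bonds form, N7-C1 and N8-C6, and none is drawn as breaking. N7-N4 drops to a single bond, and C1-C6 goes from a triple to a double bond. The one group that is changed stands on N8: the methoxycarbonyl member has a methoxycarbonyl group there, the trifluoroacetyl member a trifluoroacetyl group. Each group is joined through its carbonyl carbon directly to this nitrogen, an atom that gains a new bond. Each product holds a neutral ring of five atoms, three nitrogen and two carbon, in the sequence N8, N4, N7, C1, C6, with bromine on C6 and the changed group on N8.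

The zero of both barriers is the separated molecules; electronic energy and the level B3LYP-D3(BJ)/def2-SVP apply to every barrier here; which barrier is the lower is said only for gaps over 1.0 kcal/mol; each structure is the one optimised in the gas phase, with the solvent model added by a single-point calculation.

The barriers in the gas phase are 6.4 kcal/mol for the methoxycarbonyl member and 7.8 kcal/mol for the trifluoroacetyl member: the methoxycarbonyl member has the lower barrier, by 1.4 kcal/mol.

For the methoxycarbonyl member the barrier in a conductor-like polarizable continuum model of toluene is 8.3 kcal/mol, for the trifluoroacetyl member it is 10.1 kcal/mol, a gap of 1.8 kcal/mol with the methoxycarbonyl member as the lower.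

Going from the gas phase to the conductor-like model of toluene, the barrier of the methoxycarbonyl member moves by +1.9 kcal/mol, that of the trifluoroacetyl member by +2.3 kcal/mol; taken as the trifluoroacetyl member's barrier less the methoxycarbonyl member's, the gap is +1.4 kcal/mol in the gas phase and +1.8 kcal/mol in the conductor-like model of toluene, a move of 0.4 kcal/mol.

Across 532 counted pairs of 359 reactions in this class, a barrier's move has a median size of 2.0 kcal/mol, a gap's move one of 0.6 kcal/mol, and eight of ten gaps move by no more than 1.2 kcal/mol; among the 355 pairs with a called gap in the gas phase the order is the same in the conductor-like model of toluene for 325, the other way round for 2 and too close to call for 28; this pair is among those counted.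

With a further pair of the class in view, the gap in the gas phase stands for the gap in the conductor-like model of toluene, give or take 1.2 kcal/mol in eight cases of ten; a single barrier is another matter: its median move, 2.0 kcal/mol, is at least twice the gap's, 0.6 kcal/mol; these numbers are on the change of medium alone, not on how true the continuum model is.

With 0.4 kcal/mol, the move of this pair's gap lies within the allowance of 1.2 kcal/mol; and the order stands: the lower barrier is the methoxycarbonyl member's in the gas phase and in the conductor-like model of toluene.

How often such an estimate holds was counted on some computed cases of the class; for further cases it may hold less often.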